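Notes to self on what "the barrier" means for this cycloaddition. Start from the drawings. The diene `F/[CH:1]=[CH:5]/[CH:8]=[CH2:6]` has a fluorine on C1 and a plain methylene end at C6. The alkene `NC(=O)[CH:2]=[CH2:3]` carries the primary amide group on C2, and C3 is its methylene end. Two bonds form, C6-C3 and C1-C2, so a ring closes and the fluorine and the amide group end up on neighbouring ring carbons in `NC(=O)[C@H:2]1[CH2:3][CH2:6][CH:8]=[CH:5][C@@H:1]1F`. C8-C5 rises to a double bond, while C1-C5, C8-C6 and C2-C3 drop to single bonds. The reacting atoms form a ring of six atoms at the transition state, exo, with the diene s-cis.

The forecaster reasoned that the amide carbonyl pulls electrons out of the alkene. It thought that fluorine gives only weakly and pulls inductively, so that the diene should get no strong push. The forecaster concluded that the two partners would be only moderately matched, and that the exo arrangement and the fluorine next to the amide-bearing carbon would add some cost. For the reaction energy it reasoned that two pi bonds would be traded for two sigma bonds, and that the substituents should change this hardly at all.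

Convention for everything below: barriers are counted from the separated molecules; unless something else is named they are given in electronic energy, in the gas phase, at ωB97M-V/def2-TZVP//B3LYP-D3(BJ)/def2-SVP. For the saddle point the calculation finds a barrier of 15.8 kcal/mol in electronic energy above the separated molecules at ωB97M-V/def2-TZVP//B3LYP-D3(BJ)/def2-SVP in the gas phase. On the height of the climb, the blind forecast of 20.5 kcal/mol for the barrier in electronic energy above the separated molecules at ωB97M-V/def2-TZVP//B3LYP-D3(BJ)/def2-SVP in the gas phase lies 4.7 kcal/mol over the calculated value. Product against reactants comes out as a reaction energy of -49.8 kcal/mol in electronic energy between the separate, relaxed molecules of the two sides at ωB97M-V/def2-TZVP//B3LYP-D3(BJ)/def2-SVP in the gas phase. The blind forecast of -34.0 kcal/mol for the reaction energy in electronic energy between the separate, relaxed molecules of the two sides at ωB97M-V/def2-TZVP//B3LYP-D3(BJ)/def2-SVP in the gas phase lies 15.8 kcal/mol over the calculated value.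

Now the kinds of energy. Zero-point energy is the vibrational energy that a molecule keeps even in its lowest vibrational state. Adding it leaves a barrier of 18.0 kcal/mol in electronic energy with zero-point energy above the separated molecules at ωB97M-V/def2-TZVP//B3LYP-D3(BJ)/def2-SVP in the gas phase. The next kind is a barrier of 16.9 kcal/mol in enthalpy above the separated molecules at ωB97M-V/def2-TZVP//B3LYP-D3(BJ)/def2-SVP in the gas phase. Then comes a barrier of 31.1 kcal/mol in free energy (harmonic, 1 atm) above the separated molecules at ωB97M-V/def2-TZVP//B3LYP-D3(BJ)/def2-SVP in the gas phase. With the other treatment of the low modes I get a barrier of 31.6 kcal/mol in free energy (low modes after Grimme, 1 atm) above the separated molecules at ωB97M-V/def2-TZVP//B3LYP-D3(BJ)/def2-SVP in the gas phase. Changing the standard state of the harmonic value leads to a barrier of 29.2 kcal/mol in free energy (harmonic, 1 M) above the separated molecules at ωB97M-V/def2-TZVP//B3LYP-D3(BJ)/def2-SVP in the gas phase.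

Last, the starting point of the count. The two partners form a complex, and the same saddle point is then a barrier of 18.7 kcal/mol in electronic energy above the complex of the two partners at ωB97M-V/def2-TZVP//B3LYP-D3(BJ)/def2-SVP in the gas phase. In free energy that zero yields a barrier of 23.0 kcal/mol in free energy (harmonic, 1 M) above the complex of the two partners at ωB97M-V/def2-TZVP//B3LYP-D3(BJ)/def2-SVP in the gas phase.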